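Here is today's step, so keep your eye on the labels: `COC[C:8]#[C:1][CH2:3][O:5][S:9]C>>COC[C:8](=[C:1]=[CH2:3])[S@:9](C)=[O:5]`. The forecaster pictured the lone pair of S9 attacking C8 as C3-O5 let go. The step drawn here, read from left to right, is a [2,3]-sigmatropic rearrangement of a propargylic sulfenate to an allenyl sulfoxide.

Now read the drawing with me, atom by atom. On the left you start at the methoxymethyl group on C8. From C8 a triple bond runs to C1, C1 is joined to the methylene carbon C3, C3 to O5, O5 to S9, and S9 carries a methyl group. What has changed on the right? C8-S9 is a new bond and C3-O5 is lost. C1-C3 rises to a double bond, O5-S9 rises to a double bond, and C8-C1 drops to a double bond. So C8 now holds the methoxymethyl group, S9 and C1, and C3 has become the methylene end of the chain. Count the atoms that take part: C8, C1, C3, O5 and S9. At the transition state they form a ring of five atoms.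

How high would the climb be, then? The forecaster reasoned that the strong sulfur-oxygen double bond of the sulfoxide would drive the step. It expected the reaction to release energy. The forecaster argued that S9 could reach C8 only by bending the linear triple bond, and that this bending would add to the cost. The forecaster thought that the looseness of the cyclic array would offset that cost. The forecaster weighed these two and guessed a figure for the barrier.

What should the saddle point look like? The forecaster expected C3-O5 to be stretched, and it expected C8-S9 to be still long. The forecaster weighed the release of energy against the bond stretching and concluded that the transition state would be central.

You have the reasoning, so now turn to the calculation. Take the new bond. The product has C8-S9 measuring 1.86 Å at the product end of the path, and the optimised saddle point has C8-S9 measuring 2.22 Å at the transition state. The forecast of 2.40 Å for C8-S9 is 0.18 Å longer than the calculated value.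

What of the bond being lost? Here the calculation starts from C3-O5 measuring 1.43 Å at the reactant end of the path and reaches C3-O5 measuring 1.84 Å at the transition state. For the bond to oxygen, the forecast of 1.95 Å for C3-O5 is 0.11 Å longer than the calculated value and counts as a hit.

Which motion carries the molecule across the saddle? The calculation finds a single imaginary frequency of 357i cm-1. C8-S9 makes up 13% of the stretching of the two forming and breaking bonds in the imaginary mode, and C3-O5 makes up 87% of the stretching of the two forming and breaking bonds in the imaginary mode.

Now for the energies. Unless the sentence names something else, read every energy as enthalpy at ωB97M-V/def2-TZVP on geometries from B3LYP-D3(BJ)/def2-SVP in the gas phase and every barrier as measured from the minimum at the reactant end of the path. Between its two ends the step comes with a reaction energy that comes to -4.0 kcal/mol in enthalpy between the minima at the two ends of the path at ωB97M-V/def2-TZVP//B3LYP-D3(BJ)/def2-SVP in the gas phase.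

What about the climb? Start with the surroundings of the molecule. The barrier, counted from the reactant at its lowest located minimum, moves by 0.3 kcal/mol on the way from the gas phase into the SMD (solvation model based on density) continuum model of acetonitrile, at B3LYP-D3(BJ)/def2-SVP, in electronic energy: the two values count as about the same. The barrier, counted from the reactant at its lowest located minimum, moves by 0.0 kcal/mol on the way from the gas phase into the SMD (solvation model based on density) continuum model of toluene, at B3LYP-D3(BJ)/def2-SVP, in electronic energy: the two values count as about the same.

Now compare the five methods, all on one set of geometries. The barrier in enthalpy above the minimum at the reactant end of the path in the gas phase, always with the saddle point and the minima on both sides as optimised at B3LYP-D3(BJ)/def2-SVP, comes to 19.8 kcal/mol at B3LYP-D3(BJ)/def2-SVP, 13.9 kcal/mol at B3LYP-D3(BJ)/def2-TZVP, 23.7 kcal/mol at M06-2X/6-311+G(d,p), 19.5 kcal/mol at PBE0-D3(BJ)/def2-SVP and 18.9 kcal/mol at ωB97M-V/def2-TZVP. The blind forecast of 22.0 kcal/mol for the barrier in enthalpy above the minimum at the reactant end of the path at ωB97M-V/def2-TZVP//B3LYP-D3(BJ)/def2-SVP in the gas phase lies 3.1 kcal/mol over the calculated value.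

Two further kinds of number come next, and you need them for the last question. The bond orders are of Wiberg's kind, in the IAO basis and the charges are IAO charges, at B3LYP-D3(BJ)/def2-SVP.

What do the charges on S9 and O5 do? The reactant end of the path has S9 with a charge of 0.32 e at the reactant end of the path and O5 with a charge of -0.50 e. The transition state has S9 with a charge of 0.71 e at the transition state and O5 with a charge of -0.65 e.

And the bonds themselves? The saddle point carries a bond order of 0.44 for C8-S9 and a bond order of 0.51 for C3-O5. Beside them stand a bond order of 1.39 for C1-C3, a bond order of 1.10 for O5-S9 and a bond order of 2.27 for C8-C1.

Where does that put the two bonds on their way from one end of the path to the other? C8-S9 has covered 56% of the way to its product bond order. C3-O5 has covered 46% of the way to its product bond order. On average the two forming and breaking bonds stand at 51% of their change in bond order. On the look of the saddle point, the blind forecast that the transition state would be central holds: the transition state is central.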